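As drawn, the reactant `COC/[CH:8]=[CH:7]/[O:4][CH2:1]/[CH:5]=[CH:9]/C` is an ether whose oxygen O4 links two unsaturated arms. On one side O4 is bonded to C7, which is doubly bonded to C8, and C8 bears a methoxymethyl group. On the other side O4 is bonded to the methylene C1. C1 is bonded to C5, C5 is doubly bonded to C9, and C9 bears a methyl group. Both double bonds are drawn trans. In the product `COC[C@H:8]([C@H:9](C)[CH:5]=[CH2:1])[CH:7]=[O:4]` the bond C8-C9 forms and O4-C1 breaks. C7-O4 rises to a double bond and becomes the aldehyde, while C1-C5 rises to a double bond and becomes a terminal vinyl group. C8-C7 drops to a single bond, and C5-C9 drops to a single bond. The reacting atoms make up a ring of six at the transition state, and the path treated in this case is the boat.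

From the structures, the forecaster reasoned that both substituents should act only weakly on the barrier. It thought that the methoxymethyl group could offer slight help at the ether end, while the methyl group on C9 was expected to add a small cost at the forming bond. The forecaster argued that the boat arrangement should cost several units of energy beyond a chair. For the energy of reaction, the forecaster reasoned that trading the enol ether for a carbonyl group and a new carbon-carbon single bond should release energy, and it thought that the extra branching would leave that release unchanged.

A convention is needed for the energies: barriers are counted from the reactant at its lowest located minimum; unless something else is named they are given in electronic energy, in the gas phase, at ωB97M-V/def2-TZVP//B3LYP-D3(BJ)/def2-SVP. For this saddle point the calculation finds a barrier in electronic energy above the reactant at its lowest located minimum at ωB97M-V/def2-TZVP//B3LYP-D3(BJ)/def2-SVP in the gas phase that comes to 37.4 kcal/mol. On the height of the climb, the blind forecast of 34.0 kcal/mol for the barrier in electronic energy above the reactant at its lowest located minimum at ωB97M-V/def2-TZVP//B3LYP-D3(BJ)/def2-SVP in the gas phase came out 3.4 kcal/mol too low. The two sides of the step are separated by a reaction energy in electronic energy between the separate, relaxed molecules of the two sides at ωB97M-V/def2-TZVP//B3LYP-D3(BJ)/def2-SVP in the gas phase that comes to -15.7 kcal/mol. The blind forecast of -20.0 kcal/mol for the reaction energy in electronic energy between the separate, relaxed molecules of the two sides at ωB97M-V/def2-TZVP//B3LYP-D3(BJ)/def2-SVP in the gas phase came out 4.3 kcal/mol too low.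

The starting point of the count can be chosen differently. Counting along the path itself yields a barrier in electronic energy above the minimum at the reactant end of the path at ωB97M-V/def2-TZVP//B3LYP-D3(BJ)/def2-SVP in the gas phase that comes to 37.0 kcal/mol.

Next comes the level of theory, with the geometries left as they are: the barrier in electronic energy above the reactant at its lowest located minimum in the gas phase, always with the saddle point and the minima on both sides as optimised at B3LYP-D3(BJ)/def2-SVP, comes to 30.8 kcal/mol at B3LYP-D3(BJ)/def2-SVP, 37.8 kcal/mol at M06-2X/6-311+G(d,p), 34.8 kcal/mol at PBE0-D3(BJ)/def2-SVP and 37.4 kcal/mol at ωB97M-V/def2-TZVP. Against the level of the geometry, in electronic energy in the gas phase, the change from B3LYP-D3(BJ)/def2-SVP to M06-2X/6-311+G(d,p)//B3LYP-D3(BJ)/def2-SVP raises the barrier, counted from the reactant at its lowest located minimum, by 7.0 kcal/mol. Likewise, in electronic energy in the gas phase, the change from B3LYP-D3(BJ)/def2-SVP to PBE0-D3(BJ)/def2-SVP//B3LYP-D3(BJ)/def2-SVP raises the barrier, counted from the reactant at its lowest located minimum, by 4.0 kcal/mol.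

The medium is the remaining variable. For acetonitrile, going from the gas phase to a conductor-like polarizable continuum model of acetonitrile at B3LYP-D3(BJ)/def2-SVP, in electronic energy, lowers the barrier, counted from the reactant at its lowest located minimum, by 2.2 kcal/mol, and going from the gas phase to the SMD (solvation model based on density) continuum model of acetonitrile at B3LYP-D3(BJ)/def2-SVP, in electronic energy, lowers the barrier, counted from the reactant at its lowest located minimum, by 1.6 kcal/mol. For toluene, going from the gas phase to a conductor-like polarizable continuum model of toluene at B3LYP-D3(BJ)/def2-SVP, in electronic energy, lowers the barrier, counted from the reactant at its lowest located minimum, by 1.2 kcal/mol. With the other model of that solvent, going from the gas phase to the SMD (solvation model based on density) continuum model of toluene at B3LYP-D3(BJ)/def2-SVP, in electronic energy, moves the barrier, counted from the reactant at its lowest located minimum, by 0.6 kcal/mol, which counts as about the same.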